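A chlorophenyl group, a trifluoromethyl group and a ring carbonyl sit on or next to the reacting atoms in `O=[C:8]1[CH2:7][C:9](c2cccc(Cl)c2)=[C:3](C(F)(F)F)[CH2:4][O:2]1>>O=[C:8]=[O:2].FC(F)(F)[C:3]([C:9](c1cccc(Cl)c1)=[CH2:7])=[CH2:4]`. The step drawn here, read from left to right, is a retro-hetero-Diels-Alder loss of carbon dioxide from a 3,6-dihydro-2-pyranone to a diene.

How is the reactant built? It is a ring of six atoms, running O2, C8, C7, C9, C3, C4 and back to O2. C8 is the carbonyl carbon of a cyclic ester: it bears the carbonyl oxygen and is bonded to the ring oxygen O2 and to the methylene carbon C7. C7 links C8 to C9. C9 and C3 share the carbon-carbon double bond of the ring. C9 carries the chlorophenyl group, whose chlorine stands meta to the attachment point, and C3 carries the trifluoromethyl group. C4 is a methylene carbon as well, bonded to C3 and O2.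

Which bonds are lost? Two bonds break: C7-C8 and C4-O2.

Which bonds take on a new order? C7-C9 rises to a double bond, C3-C4 rises to a double bond, and O2-C8 rises to a double bond. C9-C3 drops to a single bond.

What are the products? C8, O2 and the carbonyl oxygen make up the carbon dioxide, `O=C=O`. The other product is the diene `[CH2:7]=[C:9]([C:3](=[CH2:4])C(F)(F)F)c1cccc(Cl)c1`, whose two methylene ends are C7 and C4.

Each barrier stands above the reactant at its lowest located minimum; nothing was optimised in a solvent model: the gas-phase geometries are kept, and the energy in such a model is computed on them as they are; all barriers rest on electronic energies from B3LYP-D3(BJ)/def2-SVP. This step has a barrier of 37.4 kcal/mol in a conductor-like polarizable continuum model of acetonitrile and one of 38.3 kcal/mol in the SMD (solvation model based on density) continuum model of acetonitrile; that makes a shift of +0.9 kcal/mol. Looking at all 493 counted steps of this class, the median of the shifts is +0.7 kcal/mol, and +0.3 kcal/mol to +1.1 kcal/mol is the span of eight in ten; this step, itself counted, lies within that span. If a further step of this class is in question, its barrier in the conductor-like model of acetonitrile plus 0.7 kcal/mol stands for the one in the SMD model of acetonitrile; the margin that goes with the estimate is 0.4 kcal/mol, the farthest that the span runs from its median; the margin is as wide as the shift scatters in the class and says nothing of a model's accuracy; at 0.4 kcal/mol the margin is over half of the median's 0.7 kcal/mol: the rule says which way the barrier shifts rather than how far. For the step at hand, 37.4 kcal/mol plus 0.7 kcal/mol gives 38.1 kcal/mol; the calculation in the SMD model of acetonitrile gives 38.3 kcal/mol; the two lie 0.2 kcal/mol apart, inside the margin; the barrier in the conductor-like model of acetonitrile, left as it is, lies 0.9 kcal/mol from the value computed in the SMD model of acetonitrile.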